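`CO[c:8]1nc[cH:6][n:4][n:3]1.CC(=O)OCC[C:2]#[CH:7]`

The bonds C8-C2 and C6-C7 form and the bonds C8-N3 and N4-C6 break in `CO[c:8]1nc[cH:6][n:4][n:3]1.CC(=O)OCC[C:2]#[CH:7]>>CO[c:8]1nc[cH:6][cH:7][c:2]1CCOC(C)=O.[N:4]#[N:3]`. The ring of `CO[c:8]1nc[cH:6][n:4][n:3]1` has six atoms, three of them nitrogen, and a methoxy group stands on C8. N3 and N4 are neighbours in that ring and leave as `[N:4]#[N:3]`. The alkyne `[CH:7]#[C:2]CCOC(C)=O` brings C2 and C7: C2 carries the chain that ends in the acetate ester, and C7 carries hydrogen. C2 and C7 take the places of N3 and N4, so the ring of `COc1ncccc1CCOC(C)=O` again has six atoms, now with one nitrogen, and the methoxy group and the chain stand on neighbouring carbons.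

As drawn, from left to right, this step is a Diels-Alder reaction of a triazine or pyridazine with an alkyne in which dinitrogen leaves in the same kinetic step. From the saddle point the path followed at this level leads down to the aromatic ring and dinitrogen and passes the bicyclic adduct's geometry without stopping at a minimum.

How high is the climb to that saddle point? From which starting point is it counted? What do other levels of theory give on the same geometries, and what does a surrounding continuum do to the number?

Energies enter here, and with them a convention: unless the sentence names something else, read every energy as electronic energy at ωB97M-V/def2-TZVP on geometries from B3LYP-D3(BJ)/def2-SVP in the gas phase and every barrier as measured from the separated molecules. The step has a barrier of 24.7 kcal/mol at ωB97M-V/def2-TZVP//B3LYP-D3(BJ)/def2-SVP in the gas phase, in electronic energy, above the separated molecules.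

The two partners also form a complex, the minimum at the reactant end of the path. That minimum is a starting point of its own. The step also has a barrier of 31.4 kcal/mol at ωB97M-V/def2-TZVP//B3LYP-D3(BJ)/def2-SVP in the gas phase, in electronic energy, above the complex of the two partners. How far apart do the two starting points lie at the level of the geometries? Counted from the complex of the two partners the barrier in electronic energy at B3LYP-D3(BJ)/def2-SVP in the gas phase is 10.4 kcal/mol higher than counted from the separated molecules. One caution: in a basis of this size each partner borrows the other's basis functions once the two are close, which lowers the complex and the transition state by a few kcal/mol against the separated molecules (basis-set superposition).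

What do other levels make of the very same structures? With the saddle point and the minima on both sides kept as optimised at B3LYP-D3(BJ)/def2-SVP, the barrier in electronic energy above the separated molecules in the gas phase comes to 18.2 kcal/mol at B3LYP-D3(BJ)/def2-SVP, 25.8 kcal/mol at M06-2X/def2-TZVP, 15.4 kcal/mol at PBE0-D3(BJ)/def2-SVP, 21.6 kcal/mol at ωB97X-D/def2-SVP and 24.7 kcal/mol at ωB97M-V/def2-TZVP. The geometries' own level serves as the reference for three shifts. In one pairing, from B3LYP-D3(BJ)/def2-SVP to M06-2X/def2-TZVP//B3LYP-D3(BJ)/def2-SVP the barrier, counted from the separated molecules, rises by 7.6 kcal/mol; both barriers are in electronic energy in the gas phase. In a second, from B3LYP-D3(BJ)/def2-SVP to ωB97X-D/def2-SVP//B3LYP-D3(BJ)/def2-SVP the barrier, counted from the separated molecules, rises by 3.4 kcal/mol; both barriers are in electronic energy in the gas phase. In a third, from B3LYP-D3(BJ)/def2-SVP to PBE0-D3(BJ)/def2-SVP//B3LYP-D3(BJ)/def2-SVP the barrier, counted from the separated molecules, falls by 2.8 kcal/mol; both barriers are in electronic energy in the gas phase.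

What does a surrounding continuum do to the count? For one solvent, at B3LYP-D3(BJ)/def2-SVP, in electronic energy, a conductor-like polarizable continuum model of acetonitrile in place of the gas phase raises the barrier, counted from the separated molecules, by 2.3 kcal/mol, and at B3LYP-D3(BJ)/def2-SVP, in electronic energy, the SMD (solvation model based on density) continuum model of acetonitrile in place of the gas phase raises the barrier, counted from the separated molecules, by 2.9 kcal/mol. For a second solvent, at B3LYP-D3(BJ)/def2-SVP, in electronic energy, a conductor-like polarizable continuum model of toluene in place of the gas phase raises the barrier, counted from the separated molecules, by 1.4 kcal/mol, and at B3LYP-D3(BJ)/def2-SVP, in electronic energy, the SMD (solvation model based on density) continuum model of toluene in place of the gas phase raises the barrier, counted from the separated molecules, by 2.5 kcal/mol.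

Where does the step lead? The step shows a -95.6 kcal/mol reaction energy at ωB97M-V/def2-TZVP//B3LYP-D3(BJ)/def2-SVP in the gas phase, in electronic energy, between the minima at the two ends of the path. The calculation reports a -92.9 kcal/mol reaction energy at B3LYP-D3(BJ)/def2-SVP in the gas phase, in electronic energy, between the minima at the two ends of the path.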